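Question: what happens in the step `COC[C:1]#[N+:7][N-:2][C:9](OC)=[CH2:8]>>COC[C:1]1=[N:7][N:2]=[C:9](OC)[CH2:8]1`, and how high is its barrier?

C1-C8 is the one bond that has to form, and no bond is drawn as breaking. In the same step, C1-N7 goes from a triple to a double bond, C9-C8 drops to a single bond and N2-C9 rises to a double bond. N2-N7 is drawn single on both sides. The step drawn here, read from left to right, is a 1,5-electrocyclisation of an N-vinyl nitrile imine. The new bond joins C1, which bears the methoxymethyl group, to C8, a methylene end. C9 carries a methoxy group, and the formal charges stand on N7, positive, and N2, negative. The ring of the drawn product has five members.

How far apart are the two closing carbons at the saddle point? The optimised structure has C1-C8 measuring 2.48 Å at the transition state, against C1-C8 measuring 1.50 Å at the product end of the path. How far has each bond travelled there? For this, bond orders are Wiberg bond orders in the IAO basis and charges are IAO charges, at B3LYP-D3(BJ)/def2-SVP. The new bond stands at a C1-C8 bond order of 0.28 at the transition state, and C1-C8 has made 22% of its change in bond order. Around it, the same structure shows a C1-N7 bond order of 2.03 and a C9-C8 bond order of 1.51. The two bonds at N2 show an N2-C9 bond order of 1.23 and an N2-N7 bond order of 1.36. What charge do the closing carbons carry? C1 has -0.04 e on C1 at the reactant end of the path and 0.03 e on C1 at the transition state. C8 has -0.43 e on C8 at the reactant end of the path and -0.42 e on C8 at the transition state. This is an early transition state, and the path has a single stage.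

How high is the barrier? For the energies, the level is ωB97M-V/def2-TZVP//B3LYP-D3(BJ)/def2-SVP in the gas phase, the energies are given in electronic energy and a barrier is counted from the reactant at its lowest located minimum, unless something else is named. The calculation gives a barrier that comes to 12.8 kcal/mol in electronic energy above the reactant at its lowest located minimum at ωB97M-V/def2-TZVP//B3LYP-D3(BJ)/def2-SVP in the gas phase. What does a continuum of acetonitrile do to it? The barrier, counted from the reactant at its lowest located minimum, moves by 0.0 kcal/mol on the way from the gas phase into the SMD (solvation model based on density) continuum model of acetonitrile, at B3LYP-D3(BJ)/def2-SVP, in electronic energy: the two values count as about the same. Where does the step end? The product lies at a reaction energy that comes to -54.2 kcal/mol in electronic energy between the reactant and the product, each at its lowest located minimum at ωB97M-V/def2-TZVP//B3LYP-D3(BJ)/def2-SVP in the gas phase.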